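`Cc1ccc[n:8]c1.C1CC1[CH2:5][Br:9]`

Start with the drawing, since that is what a bench chemist has in hand. N8 sits in a six-membered ring, and both ring carbons next to it carry only hydrogen. The methyl group stands one position on from one of those carbons, so it is not attached to a neighbour of N8. The other molecule is a small bromide: C5 is a methylene carbon with Br9 on one side and a three-membered carbon ring on the other. Drawn out, the reaction is `Cc1ccc[n:8]c1.C1CC1[CH2:5][Br:9]>>Cc1ccc[n+:8]([CH2:5]C2CC2)c1.[Br-:9]`. N8-C5 forms and C5-Br9 breaks, which leaves a positive nitrogen and a free bromide ion.

As drawn, from left to right, this step is a Menshutkin-type alkylation of an azine at nitrogen by an alkyl halide.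

From these structures the forecaster reasoned that the methyl group should help N8 a little as a nucleophile. The forecaster thought the methyl group too remote from N8 to get in the way. A primary carbon such as C5 should be easy to attack from the back. The forecaster judged that the bent bonds of the cyclopropyl ring could donate somewhat into C5 at the transition state. Bromide should also be a good leaving group. The forecaster expected the methyl group and the ring to nudge the barrier down. At the far end of the step, the forecaster expected the cation and bromide to lie below the neutral molecules. It reasoned that solvation of the ions would be strong but limited.

Energies need a frame: the level is ωB97M-V/def2-TZVP//B3LYP-D3(BJ)/ma-def2-SVP (with p functions on hydrogen) in a conductor-like polarizable continuum model of acetonitrile and the energies are given in electronic energy, unless something else is named; a barrier is counted from the separated molecules; the geometries were optimised in that medium too. The saddle point comes out with a 14.3 kcal/mol barrier in electronic energy above the separated molecules at ωB97M-V/def2-TZVP//B3LYP-D3(BJ)/ma-def2-SVP (with p functions on hydrogen) in a conductor-like polarizable continuum model of acetonitrile. The blind forecast of 21.0 kcal/mol for the barrier in electronic energy above the separated molecules at ωB97M-V/def2-TZVP//B3LYP-D3(BJ)/ma-def2-SVP (with p functions on hydrogen) in a conductor-like polarizable continuum model of acetonitrile came out 6.7 kcal/mol too high.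

That same saddle point can be quoted in other kinds of energy, so I take them one at a time. Next along the line comes a 14.4 kcal/mol barrier in electronic energy with zero-point energy above the separated molecules at ωB97M-V/def2-TZVP//B3LYP-D3(BJ)/ma-def2-SVP (with p functions on hydrogen) in a conductor-like polarizable continuum model of acetonitrile. Enthalpy gives a 14.8 kcal/mol barrier in enthalpy above the separated molecules at ωB97M-V/def2-TZVP//B3LYP-D3(BJ)/ma-def2-SVP (with p functions on hydrogen) in a conductor-like polarizable continuum model of acetonitrile.

The free energy of activation is the free-energy gap between the saddle point and the separated molecules, the quantity that enters a rate. For this step the calculation has a 25.0 kcal/mol barrier in free energy (harmonic, 1 atm) above the separated molecules at ωB97M-V/def2-TZVP//B3LYP-D3(BJ)/ma-def2-SVP (with p functions on hydrogen) in a conductor-like polarizable continuum model of acetonitrile. Treating the low modes the other way gives a 26.6 kcal/mol barrier in free energy (low modes after Grimme, 1 atm) above the separated molecules at ωB97M-V/def2-TZVP//B3LYP-D3(BJ)/ma-def2-SVP (with p functions on hydrogen) in a conductor-like polarizable continuum model of acetonitrile. A change of standard state brings a 23.1 kcal/mol barrier in free energy (harmonic, 1 M) above the separated molecules at ωB97M-V/def2-TZVP//B3LYP-D3(BJ)/ma-def2-SVP (with p functions on hydrogen) in a conductor-like polarizable continuum model of acetonitrile. With both changes in place there is a 24.7 kcal/mol barrier in free energy (low modes after Grimme, 1 M) above the separated molecules at ωB97M-V/def2-TZVP//B3LYP-D3(BJ)/ma-def2-SVP (with p functions on hydrogen) in a conductor-like polarizable continuum model of acetonitrile.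

Now keep the structures as they are and swap the method instead. With the saddle point and the minima on both sides kept as optimised at B3LYP-D3(BJ)/ma-def2-SVP (with p functions on hydrogen), the barrier in electronic energy above the separated molecules in a conductor-like polarizable continuum model of acetonitrile comes to 8.3 kcal/mol at B3LYP-D3(BJ)/ma-def2-SVP (with p functions on hydrogen), 9.3 kcal/mol at B3LYP-D3(BJ)/def2-TZVP, 13.1 kcal/mol at PBE0-D3(BJ)/def2-TZVP and 14.3 kcal/mol at ωB97M-V/def2-TZVP.

That leaves the place where the step leads. The separated products come with a -19.2 kcal/mol reaction energy in electronic energy between the separate, relaxed molecules of the two sides at ωB97M-V/def2-TZVP//B3LYP-D3(BJ)/ma-def2-SVP (with p functions on hydrogen) in a conductor-like polarizable continuum model of acetonitrile. The blind forecast of -10.0 kcal/mol for the reaction energy in electronic energy between the separate, relaxed molecules of the two sides at ωB97M-V/def2-TZVP//B3LYP-D3(BJ)/ma-def2-SVP (with p functions on hydrogen) in a conductor-like polarizable continuum model of acetonitrile came out 9.2 kcal/mol too high. The path itself has a -20.6 kcal/mol reaction energy in electronic energy between the minima at the two ends of the path at ωB97M-V/def2-TZVP//B3LYP-D3(BJ)/ma-def2-SVP (with p functions on hydrogen) in a conductor-like polarizable continuum model of acetonitrile. Its minima also give a -23.9 kcal/mol reaction energy in electronic energy between the minima at the two ends of the path at B3LYP-D3(BJ)/ma-def2-SVP (with p functions on hydrogen) in a conductor-like polarizable continuum model of acetonitrile.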